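`O=C1CC[N+:4](=[CH2:7])[N-:9]1.CN(C)[CH:1]=[CH2:5]`

C7-C1 and N9-C5 are the two new bonds to make in `O=C1CC[N+:4](=[CH2:7])[N-:9]1.CN(C)[CH:1]=[CH2:5]>>CN(C)[C@@H:1]1[CH2:7][N:4]2CCC(=O)[N:9]2[CH2:5]1`. As drawn, from left to right, this step is a 1,3-dipolar cycloaddition of an azomethine imine to an alkene. The first molecule, `[CH2:7]=[N+:4]1CCC(=O)[N-:9]1`, is a five-membered ring of N4, N9, a carbonyl carbon and two methylene carbons. N4 carries the formal plus charge and a double bond out of the ring to the methylene carbon C7. N9, its neighbour in the ring, carries the formal minus charge and is also bonded to the carbonyl carbon. The second molecule, `[CH2:5]=[CH:1]N(C)C`, is an alkene with a dimethylamino group and one hydrogen on C1, and C5 is its terminal methylene carbon. C7-N4 drops to a single bond, and C1-C5 drops to a single bond. The product, `CN(C)[C@@H:1]1[CH2:7][N:4]2CCC(=O)[N:9]2[CH2:5]1`, has neutral nitrogens at N4 and N9. Its new five-membered ring of C1, C7, N4, N9 and C5 shares both nitrogens with the original ring. C1 is a stereocentre there, drawn with one configuration and bearing the dimethylamino group, a hydrogen, C7 and C5. The zero of every barrier is the separated molecules; the structures are the gas-phase ones throughout, and a solvent model is laid on them in single-point calculations; one level serves throughout, B3LYP-D3(BJ)/def2-SVP, and the energies are electronic. This step's barrier is 18.9 kcal/mol in a conductor-like polarizable continuum model of acetonitrile and 18.6 kcal/mol in the SMD (solvation model based on density) continuum model of acetonitrile, and the shift is -0.3 kcal/mol. Among the steps counted for the class, 247 in all, the median of the shifts is -0.7 kcal/mol, and -1.2 kcal/mol to -0.4 kcal/mol is the span of eight in ten; this step belongs to those counted and lies above that span. Should a further step of the class come up, to get the barrier in the SMD model of acetonitrile, take 0.7 kcal/mol off the one in the conductor-like model of acetonitrile, plus or minus 0.5 kcal/mol, the span's greatest distance from the median; the margin takes up the spread of the shift: how near a continuum model comes to a real solvent is another matter; at 0.5 kcal/mol the margin is over half of the median's 0.7 kcal/mol: the rule says which way the barrier shifts rather than how far. This step's barrier by the rule is 18.9 kcal/mol less 0.7 kcal/mol, which is 18.2 kcal/mol; the barrier computed in the SMD model of acetonitrile is 18.6 kcal/mol; the gap, 0.4 kcal/mol, lies inside the margin; the barrier in the conductor-like model of acetonitrile, left as it is, lies 0.3 kcal/mol from the value computed in the SMD model of acetonitrile: nearer than the rule's estimate; a step past the span's end nearer the median may still be inside the margin, which goes by the longer side.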